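`COC(=O)[C:9](C#N)=[N+:5]=[N-:3].N#C[CH:4]=[CH2:8]`

Two bonds have to be made in this step: C9-C4 forms and N3-C8 forms. No bond of the drawn structures is broken outright. The partners are the diazo compound `COC(=O)[C:9](C#N)=[N+:5]=[N-:3]`, in which C9 carries a methyl ester group and a cyano group and is joined to N5, with N3 at the end of the chain, and the alkene `N#C[CH:4]=[CH2:8]`, in which C4 carries a cyano group and C8 is the methylene end. C9-N5 drops to a single bond, and C4-C8 drops to a single bond as well. The product `COC(=O)[C@@:9]1(C#N)[N:5]=[N:3][CH2:8][C@H:4]1C#N` is a ring of five members in which the two cyano-bearing carbons are neighbours. At the saddle point the reacting atoms C9, N5, N3, C8 and C4 form a ring of five atoms, with the ester carbonyl group s-cis to the C9-N5 bond. The saddle point and the minima on both sides were optimised at B3LYP-D3(BJ)/def2-SVP in the gas phase; every other level enters as a single point on those structures.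

How high is the barrier of this step, and how does the number differ between the levels applied to this saddle point? As a convention for all energies, barriers are counted from the separated molecules; unless something else is named they are given in electronic energy, in the gas phase, at B3LYP-D3(BJ)/def2-SVP. The levels are taken by name, those with the geometry's own functional leading. For the variant that lacks the dispersion term, set against B3LYP-D3(BJ)/def2-SVP, B3LYP/6-31G(d)//B3LYP-D3(BJ)/def2-SVP raises the barrier, counted from the separated molecules, by 6.9 kcal/mol, both in electronic energy in the gas phase. With that term kept, set against B3LYP-D3(BJ)/def2-SVP, B3LYP-D3(BJ)/6-31G(d)//B3LYP-D3(BJ)/def2-SVP lowers the barrier, counted from the separated molecules, by 2.0 kcal/mol, both in electronic energy in the gas phase. For the triple-zeta basis set, set against B3LYP-D3(BJ)/def2-SVP, B3LYP-D3(BJ)/def2-TZVP//B3LYP-D3(BJ)/def2-SVP raises the barrier, counted from the separated molecules, by 3.5 kcal/mol, both in electronic energy in the gas phase. Two range-separated levels remain. For one of them, set against B3LYP-D3(BJ)/def2-SVP, ωB97M-V/def2-TZVP//B3LYP-D3(BJ)/def2-SVP raises the barrier, counted from the separated molecules, by 5.0 kcal/mol, both in electronic energy in the gas phase. For the other, set against B3LYP-D3(BJ)/def2-SVP, ωB97X-D/6-311+G(d,p)//B3LYP-D3(BJ)/def2-SVP raises the barrier, counted from the separated molecules, by 5.4 kcal/mol, both in electronic energy in the gas phase.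

What are the barriers themselves? In the calculation, keeping the structures of the saddle point and of the minima on both sides as B3LYP-D3(BJ)/def2-SVP gave them, the barrier in electronic energy above the separated molecules in the gas phase is 15.0 kcal/mol at B3LYP-D3(BJ)/def2-SVP, 22.0 kcal/mol at B3LYP/6-31G(d), 13.0 kcal/mol at B3LYP-D3(BJ)/6-31G(d), 18.5 kcal/mol at B3LYP-D3(BJ)/def2-TZVP, 20.1 kcal/mol at ωB97M-V/def2-TZVP and 20.4 kcal/mol at ωB97X-D/6-311+G(d,p).

What does each level give for the energy of the ring closure as a whole? The geometry's own level yields a reaction energy in electronic energy between the separate, relaxed molecules of the two sides at B3LYP-D3(BJ)/def2-SVP in the gas phase that comes to -17.9 kcal/mol. Next stands a reaction energy in electronic energy between the separate, relaxed molecules of the two sides at B3LYP/6-31G(d)//B3LYP-D3(BJ)/def2-SVP in the gas phase that comes to -13.5 kcal/mol. The single point with the dispersion term has a reaction energy in electronic energy between the separate, relaxed molecules of the two sides at B3LYP-D3(BJ)/6-31G(d)//B3LYP-D3(BJ)/def2-SVP in the gas phase that comes to -21.4 kcal/mol. The triple-zeta single point returns a reaction energy in electronic energy between the separate, relaxed molecules of the two sides at B3LYP-D3(BJ)/def2-TZVP//B3LYP-D3(BJ)/def2-SVP in the gas phase that comes to -13.1 kcal/mol. Then comes a reaction energy in electronic energy between the separate, relaxed molecules of the two sides at ωB97M-V/def2-TZVP//B3LYP-D3(BJ)/def2-SVP in the gas phase that comes to -23.6 kcal/mol. The list closes with a reaction energy in electronic energy between the separate, relaxed molecules of the two sides at ωB97X-D/6-311+G(d,p)//B3LYP-D3(BJ)/def2-SVP in the gas phase that comes to -22.5 kcal/mol.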